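Which bonds have to be made and which broken in `CC(C)(c1ccccc1)[C:9]#[CH:6].Cl[B:2](Cl)[Cl:8]>>CC(C)(c1ccccc1)/[C:9](=[CH:6]/[Cl:8])[B:2](Cl)Cl`? C9-B2 and C6-Cl8 are the two to make, and B2-Cl8 is the one to break.

The step drawn here, read from left to right, is a haloboration of an alkyne, boron and the halogen adding to one side over four centres.

What is the first molecule, and what sits at its reacting atoms? `[CH:6]#[C:9]C(C)(C)c1ccccc1` is a terminal alkyne. C6 is the end carbon of the triple bond and bears one hydrogen. C9 is the inner carbon, and its other neighbour is a quaternary carbon that carries two methyl groups and a phenyl ring.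

What is its partner? `Cl[B:2](Cl)[Cl:8]` is boron trichloride. B2 is bonded to three chlorine atoms, all drawn alike, and Cl8 is the one of the three that moves to carbon.

What becomes of the link between the two carbons? C9-C6 is drawn as a triple bond in the alkyne and as a double bond in the product.

What is new in the product? `CC(C)(/[C:9](=[CH:6]/[Cl:8])[B:2](Cl)Cl)c1ccccc1` is a substituted alkene with a dichloroboryl group. C6 now bears Cl8 and its hydrogen, while C9 bears B2 and the quaternary carbon. As drawn, B2 and Cl8 stand on the same side of the C9-C6 double bond.

Gas phase, electronic energies, barriers from the separated molecules; the geometries come from B3LYP-D3(BJ)/def2-SVP. At B3LYP-D3(BJ)/def2-SVP this step's barrier is 14.0 kcal/mol, at ωB97M-V/def2-TZVP 18.8 kcal/mol: a move by +4.8 kcal/mol. That move has a median of +4.2 kcal/mol in its class (53 steps computed alike) and runs from +2.6 kcal/mol to +4.9 kcal/mol in eight of ten: this step lies inside that span. The barrier at ωB97M-V/def2-TZVP of a next step computed alike is estimated by its barrier at B3LYP-D3(BJ)/def2-SVP with the class's median added, give or take 1.6 kcal/mol: in the class itself that held for eight of ten or more of the steps. 4.8 kcal/mol is this step's miss with nothing added, 0.6 kcal/mol its miss with the median added (14.0 kcal/mol gives 18.2 kcal/mol, against 18.8 kcal/mol at ωB97M-V/def2-TZVP); the second is within the allowance. This step belongs to the 53 steps counted.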